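`COCc1ccc[n:8]c1.C1CC1[CH2:7][Br:3]`

Look first at what sits around the two atoms that react. The first molecule is a pyridine, a six-membered ring with one nitrogen. That nitrogen, N8, carries no group of its own and keeps its lone pair free. A methoxymethyl group stands on the ring, and one ring carbon lies between that group's carbon and N8. The second molecule has a three-membered carbon ring. C7 is a methylene carbon that joins this ring to the bromine, Br3. As drawn, the reaction is `COCc1ccc[n:8]c1.C1CC1[CH2:7][Br:3]>>COCc1ccc[n+:8]([CH2:7]C2CC2)c1.[Br-:3]`. N8-C7 forms and C7-Br3 breaks, so the neutral pyridine becomes a cation and the bromine leaves as an anion.

As drawn, from left to right, this step is a Menshutkin-type alkylation of an azine at nitrogen by an alkyl halide.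

From the structures one would expect N8 to be about as nucleophilic as the nitrogen of plain pyridine. The forecaster reasoned that the methoxymethyl group should neither help nor hurt that nitrogen much. The forecaster thought that the cyclopropyl ring should be small enough to leave the back of C7 open. The forecaster argued that the bent bonds of that ring could feed some electron density into C7 at the transition state, which should pull the barrier down a little against a straight-chain primary bromide. Bromide should also be a good leaving group. For the end of the step, the forecaster expected a release of energy. It reasoned that the continuum would only partly compensate for the charges pulled apart.

Now for the figures a synthetic chemist would ask about. For all that comes next, barriers are counted from the separated molecules; unless something else is named they are given in electronic energy, in a conductor-like polarizable continuum model of acetonitrile, at ωB97M-V/def2-TZVP//B3LYP-D3(BJ)/ma-def2-SVP (with p functions on hydrogen); the geometries were optimised in that medium too.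

The climb comes out as a 14.7 kcal/mol barrier in electronic energy above the separated molecules at ωB97M-V/def2-TZVP//B3LYP-D3(BJ)/ma-def2-SVP (with p functions on hydrogen) in a conductor-like polarizable continuum model of acetonitrile. The blind forecast of 21.0 kcal/mol for the barrier in electronic energy above the separated molecules at ωB97M-V/def2-TZVP//B3LYP-D3(BJ)/ma-def2-SVP (with p functions on hydrogen) in a conductor-like polarizable continuum model of acetonitrile lies 6.3 kcal/mol over the calculated value.

From where is that climb counted? The two partners also form a complex at the reactant end of the path, and that minimum is a second starting point. Counting from it gives an 18.5 kcal/mol barrier in electronic energy above the complex of the two partners at ωB97M-V/def2-TZVP//B3LYP-D3(BJ)/ma-def2-SVP (with p functions on hydrogen) in a conductor-like polarizable continuum model of acetonitrile.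

Take one more look at those two zeros with the method that produced the geometries. Counted from the complex of the two partners the barrier in electronic energy at B3LYP-D3(BJ)/ma-def2-SVP (with p functions on hydrogen) in a conductor-like polarizable continuum model of acetonitrile is 5.0 kcal/mol higher than counted from the separated molecules. One caution: in a basis of this size each partner borrows the other's basis functions once the two are close, which lowers the complex and the transition state by a few kcal/mol against the separated molecules (basis-set superposition).

Next, keep the geometries and change the method. The barrier in electronic energy above the separated molecules in a conductor-like polarizable continuum model of acetonitrile, always with the saddle point and the minima on both sides as optimised at B3LYP-D3(BJ)/ma-def2-SVP (with p functions on hydrogen), comes to 8.5 kcal/mol at B3LYP-D3(BJ)/ma-def2-SVP (with p functions on hydrogen), 9.6 kcal/mol at B3LYP-D3(BJ)/def2-TZVP, 14.7 kcal/mol at ωB97X-D/def2-TZVP and 14.7 kcal/mol at ωB97M-V/def2-TZVP.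

Last, the step leaves the cation `COCc1ccc[n+](CC2CC2)c1` and the bromide ion `[Br-]`. The calculation arrives at a reaction energy in electronic energy between the separate, relaxed molecules of the two sides at ωB97M-V/def2-TZVP//B3LYP-D3(BJ)/ma-def2-SVP (with p functions on hydrogen) in a conductor-like polarizable continuum model of acetonitrile that comes to -18.6 kcal/mol. The blind forecast of -9.0 kcal/mol for the reaction energy in electronic energy between the separate, relaxed molecules of the two sides at ωB97M-V/def2-TZVP//B3LYP-D3(BJ)/ma-def2-SVP (with p functions on hydrogen) in a conductor-like polarizable continuum model of acetonitrile lies 9.6 kcal/mol over the calculated value. The path has a reaction energy in electronic energy between the minima at the two ends of the path at ωB97M-V/def2-TZVP//B3LYP-D3(BJ)/ma-def2-SVP (with p functions on hydrogen) in a conductor-like polarizable continuum model of acetonitrile that comes to -20.1 kcal/mol. The same path also carries a reaction energy in electronic energy between the minima at the two ends of the path at B3LYP-D3(BJ)/ma-def2-SVP (with p functions on hydrogen) in a conductor-like polarizable continuum model of acetonitrile that comes to -22.3 kcal/mol.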